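`CO[C:7](=[CH2:1])[CH-:3][N+:6]#[C:9]c1cccc(Cl)c1`

The one bond that has to be made is C9-C1, and the whole change is drawn in `CO[C:7](=[CH2:1])[CH-:3][N+:6]#[C:9]c1cccc(Cl)c1>>CO[C:7]1=[CH:3][N:6]=[C:9](c2cccc(Cl)c2)[CH2:1]1`. No bond is marked for breaking outright; what the rest of the chain has to do is give up or take on bond order. C7-C1 drops to a single bond. C3-C7 rises to a double bond. C9-N6 is drawn triple on the left and double on the right.

Reading it as someone who makes rings, I look at the ends of the chain. On the left, C1 is a methylene end on C7, which also carries the methoxy group. C3 bears a formal minus charge, N6 a formal plus, and C9 holds the chlorophenyl ring. On the right, the formal charges are gone and C7, C3, N6, C9 and C1 make up a five-membered ring, with the methoxy group and the chlorophenyl ring still in their old places.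

The step drawn here, read from left to right, is a 1,5-electrocyclisation of a C-vinyl nitrile ylide.

The saddle point and the minima on both sides were optimised at B3LYP-D3(BJ)/def2-SVP, and every other level here is a single point on those structures. Two things are open for anyone planning on this ring. How high is the climb to the closure of C9-C1? And how far does that number differ from one level to the next?

Before any figure appears, the terms need fixing: unless something else is named, an energy here is an electronic energy at B3LYP-D3(BJ)/def2-SVP in the gas phase and a barrier is counted from the reactant at its lowest located minimum.

Start with the level that shares its basis set with the level of the geometry.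

In electronic energy in the gas phase, the change from B3LYP-D3(BJ)/def2-SVP to PBE0-D3(BJ)/def2-SVP//B3LYP-D3(BJ)/def2-SVP moves the barrier, counted from the reactant at its lowest located minimum, by 0.5 kcal/mol: the two values count as about the same.

Two levels remain, and these two share a basis set of their own.

In electronic energy in the gas phase, the change from B3LYP-D3(BJ)/def2-SVP to M06-2X/def2-TZVP//B3LYP-D3(BJ)/def2-SVP raises the barrier, counted from the reactant at its lowest located minimum, by 1.6 kcal/mol.

Then comes the final one of the pair: in electronic energy in the gas phase, the change from B3LYP-D3(BJ)/def2-SVP to ωB97M-V/def2-TZVP//B3LYP-D3(BJ)/def2-SVP lowers the barrier, counted from the reactant at its lowest located minimum, by 1.1 kcal/mol.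

Now the heights themselves, in the same sequence. Closing the ring costs a 12.3 kcal/mol barrier at B3LYP-D3(BJ)/def2-SVP in the gas phase, in electronic energy, above the reactant at its lowest located minimum. On the same set of structures, the calculation then has an 11.8 kcal/mol barrier at PBE0-D3(BJ)/def2-SVP//B3LYP-D3(BJ)/def2-SVP in the gas phase, in electronic energy, above the reactant at its lowest located minimum. Next comes a 13.9 kcal/mol barrier at M06-2X/def2-TZVP//B3LYP-D3(BJ)/def2-SVP in the gas phase, in electronic energy, above the reactant at its lowest located minimum. The fourth entry is an 11.2 kcal/mol barrier at ωB97M-V/def2-TZVP//B3LYP-D3(BJ)/def2-SVP in the gas phase, in electronic energy, above the reactant at its lowest located minimum.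

A chemist also wants to know what the finished ring is worth against the open chain. Going from the chain to the ring, the calculation has a reaction energy of -43.1 kcal/mol at B3LYP-D3(BJ)/def2-SVP in the gas phase, in electronic energy, between the reactant and the product, each at its lowest located minimum. The same two minima then give a reaction energy of -49.6 kcal/mol at PBE0-D3(BJ)/def2-SVP//B3LYP-D3(BJ)/def2-SVP in the gas phase, in electronic energy, between the reactant and the product, each at its lowest located minimum. Next comes a reaction energy of -46.5 kcal/mol at M06-2X/def2-TZVP//B3LYP-D3(BJ)/def2-SVP in the gas phase, in electronic energy, between the reactant and the product, each at its lowest located minimum. The fourth entry is a reaction energy of -49.4 kcal/mol at ωB97M-V/def2-TZVP//B3LYP-D3(BJ)/def2-SVP in the gas phase, in electronic energy, between the reactant and the product, each at its lowest located minimum.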